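Start with what hangs on the reacting atoms in `FC(F)(F)[C@@H:8]([CH:4]=[CH2:6])[O:5][C:7](C(F)(F)F)=[NH:2]>>FC(F)(F)/[CH:8]=[CH:4]/[CH2:6][NH:2][C:7](C(F)(F)F)=[O:5]`. C8 carries a trifluoromethyl group, one hydrogen and O5, and it is a stereocentre as drawn. Next to it stands C4, a vinyl carbon with one hydrogen, double-bonded to C6, a methylene end with two hydrogens. O5 links C8 to C7. C7 carries the second trifluoromethyl group and is double-bonded to N2, which bears one hydrogen.

The step drawn here, read from left to right, is a [3,3]-sigmatropic rearrangement of an allylic imidate to an amide (the Overman type).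

Six atoms take part: N2, C7, O5, C8, C4 and C6. N2-C6 forms, a new bond between the nitrogen and the methylene end of the vinyl group. O5-C8 breaks, and this detaches the oxygen from the carbon with the trifluoromethyl group. Within the N2, C7, O5 unit, C7-O5 rises to a double bond and N2-C7 drops to a single bond. Within the C8, C4, C6 unit, C8-C4 rises to a double bond and C4-C6 drops to a single bond. At the saddle point the reacting atoms form a ring of six atoms, a chair.

New in `[O:5]=[C:7]([NH:2][CH2:6]/[CH:4]=[CH:8]/C(F)(F)F)C(F)(F)F` is an amide: C7 now bears O5 as its carbonyl oxygen, and N2 bears C6 and keeps its hydrogen. C6 is a methylene group on nitrogen. C8 is now an alkene carbon with its trifluoromethyl group and hydrogen, the stereocentre is gone, and the double bond to C4 is drawn E.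

Geometries from B3LYP-D3(BJ)/def2-SVP; on them electronic energies in the gas phase, barriers from the reactant at its lowest located minimum. At B3LYP-D3(BJ)/def2-SVP this step's barrier is 33.5 kcal/mol, at ωB97M-V/def2-TZVP 38.7 kcal/mol: a move by +5.2 kcal/mol. Among the 85 steps of its class computed alike the median move is +5.4 kcal/mol; between +4.3 kcal/mol and +6.4 kcal/mol lie eight of ten: this step lies inside that span. In eight of ten or more of these steps the class's median, added to the barrier at B3LYP-D3(BJ)/def2-SVP, gave the barrier at ωB97M-V/def2-TZVP to within 1.1 kcal/mol: on a next step of the class computed alike allow for that much. For this step the sum is 38.9 kcal/mol and the barrier at ωB97M-V/def2-TZVP 38.7 kcal/mol: 0.2 kcal/mol apart, within the allowance; without the median added the miss is 5.2 kcal/mol; this step is itself among the 85 steps counted.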